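Six atoms carry every change in `C/[CH:2]=[CH:5]\[O:3][CH2:6][CH:7]=[CH2:4]`, and they close a ring: C2, C5, O3, C6, C7, C4. Read around it. C2-C4 forms, joining the two carbon ends. O3-C6 breaks, cutting the ether link. C5-O3 rises to a double bond, and C6-C7 rises to a double bond. C2-C5 drops to a single bond, and C7-C4 drops to a single bond. What comes out is the aldehyde `C=CC[C@@H](C)C=O`. In the calculation the six reacting atoms meet at the saddle point in a boat shape.

How high is that saddle point? The question is incomplete until one knows what is being counted, from where, and by which method. For what comes next, the level is ωB97M-V/def2-TZVP//B3LYP-D3(BJ)/def2-SVP in the gas phase and the energies are given in electronic energy, unless something else is named; a barrier is counted from the reactant at its lowest located minimum. Under that convention the calculation gives a 36.8 kcal/mol barrier in electronic energy above the reactant at its lowest located minimum at ωB97M-V/def2-TZVP//B3LYP-D3(BJ)/def2-SVP in the gas phase.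

What does the vibrating molecule add to the bare electronic number? According to the calculation, going from electronic energy to electronic energy with zero-point energy lowers the barrier, counted from the reactant at its lowest located minimum, by 1.2 kcal/mol. And with thermal terms? By the same frequencies, going from electronic energy to enthalpy lowers the barrier, counted from the reactant at its lowest located minimum, by 1.8 kcal/mol. What happens once entropy enters? The calculation gives a 37.2 kcal/mol barrier in free energy (harmonic, 1 atm) above the reactant at its lowest located minimum at ωB97M-V/def2-TZVP//B3LYP-D3(BJ)/def2-SVP in the gas phase.

How far can soft vibrations be trusted as harmonic oscillators? The treatment after Grimme gives each vibration an entropy between that of a harmonic oscillator and that of a free rotor, closer to the rotor the softer the vibration, while zero-point energy and enthalpy stay harmonic. With it the calculation gives a 36.6 kcal/mol barrier in free energy (low modes after Grimme, 1 atm) above the reactant at its lowest located minimum at ωB97M-V/def2-TZVP//B3LYP-D3(BJ)/def2-SVP in the gas phase.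

Does the standard state matter for a single molecule turning into a single molecule? In the harmonic treatment the calculation gives a 37.2 kcal/mol barrier in free energy (harmonic, 1 M) above the reactant at its lowest located minimum at ωB97M-V/def2-TZVP//B3LYP-D3(BJ)/def2-SVP in the gas phase.

What does the choice of method do, with the geometry kept fixed? The calculations show that on this one geometry the barrier in electronic energy above the reactant at its lowest located minimum in the gas phase comes to 30.4 kcal/mol at B3LYP-D3(BJ)/def2-SVP, 37.8 kcal/mol at ωB97X-D/def2-SVP, 36.3 kcal/mol at ωB97X-D/def2-TZVP and 36.8 kcal/mol at ωB97M-V/def2-TZVP. How does each of these stand as a shift? The calculation finds that going from B3LYP-D3(BJ)/def2-SVP to ωB97X-D/def2-SVP//B3LYP-D3(BJ)/def2-SVP, in electronic energy in the gas phase, raises the barrier by 7.4 kcal/mol. It also finds that going from B3LYP-D3(BJ)/def2-SVP to ωB97X-D/def2-TZVP//B3LYP-D3(BJ)/def2-SVP, in electronic energy in the gas phase, raises the barrier by 5.9 kcal/mol.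

What remains is the medium. For one continuum the calculation finds that going from the gas phase to a conductor-like polarizable continuum model of toluene at B3LYP-D3(BJ)/def2-SVP, in electronic energy, moves the barrier by 0.7 kcal/mol, which counts as about the same. For the other, going from the gas phase to a conductor-like polarizable continuum model of acetonitrile at B3LYP-D3(BJ)/def2-SVP, in electronic energy, lowers the barrier by 1.2 kcal/mol.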